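Which bonds have to be made and broken in `c1ccc([N+:4](=[CH2:9])[O-:3])cc1.N#C[C:5](C#N)=[CH2:8]>>N#C[C:5]1(C#N)[CH2:9][N:4](c2ccccc2)[O:3][CH2:8]1`? Two bonds have to form, C9-C5 and O3-C8, and you will find no bond that breaks outright. What you do find is this: C9-N4 drops to a single bond, and C5-C8 drops to a single bond.

Let me take you through the structures. What is the left-hand partner, `[CH2:9]=[N+:4]([O-:3])c1ccccc1`? It is a nitrone: C9 is a methylene end, double-bonded to N4, and N4 carries the phenyl ring and O3. As drawn, N4 has a formal positive charge and O3 a formal negative charge. Now look at the other partner, `[CH2:8]=[C:5](C#N)C#N`. Its double bond joins C5 to C8. C8 is a methylene end, and C5 bears two cyano groups.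

How are the ends paired? Read it off the product, `N#C[C:5]1(C#N)[CH2:8][O:3][N:4](c2ccccc2)[CH2:9]1`. C9 is bonded to C5, and O3 is bonded to C8. Follow the ring round for yourself: C5, C9, N4, O3, C8 and back to C5, five atoms in all, with N4 still bearing the phenyl ring and C5 still bearing both cyano groups. The product as drawn has no formal charges.

And the saddle point between these structures? There the reacting atoms form a ring of five atoms: the chain of C9, N4 and O3 from the nitrone, and C5 and C8 from its partner. No bond inside the phenyl ring or the cyano groups changes.

So how high is the barrier at this saddle point? Energies are electronic, at B3LYP-D3(BJ)/def2-SVP; the barrier is counted from the complex of the two partners; each number in a solvent rests on single points at the gas-phase geometries and is set against the gas phase; 0.5 kcal/mol or less counts as about the same. The calculation gives a barrier of 6.0 kcal/mol in the gas phase. In acetonitrile the conductor-like model lowers the barrier by 2.2 kcal/mol and SMD lowers it by 3.0 kcal/mol. In toluene the conductor-like model lowers the barrier by 1.1 kcal/mol and SMD lowers it by 1.5 kcal/mol. Acetonitrile leaves the barrier 1.1 kcal/mol below where toluene leaves it, both in the conductor-like model. Charges are IAO charges. The labelled atoms are O3, N4 and C9 of the nitrone and C5 and C8 of its partner, and at them C9-C5 and O3-C8 form, C9-N4 drops to a single bond and C5-C8 drops to a single bond. At the transition state the labelled atoms bear 0.26 e less charge, signs aside, than at the reactant end of the path. In every 100 steps computed alike whose labelled atoms bear over 0.10 e less charge, signs aside, at the transition state, acetonitrile in the conductor-like model lowers the barrier in 31, raises it in 34 and leaves it about the same in 35: this step belongs to the 31 with the lower barrier; in SMD acetonitrile lowers this step's barrier.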